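`C[S@@:4]([CH2:9][C:6](c1ccccc1F)=[CH2:5])=[O:3]`

Question: what does replacing the formyl group on C6 by a 2-fluorophenyl group do to the shift of oxygen and sulfur in this step?

Both reactions keep the same reacting frame: sulfur S4 carries a methyl group and O3 and is bound to C9, and C9 is bound to C6, which also holds the terminal methylene carbon C5. The 2-fluorophenyl member starts from `C[S@@:4]([CH2:9][C:6](c1ccccc1F)=[CH2:5])=[O:3]` and the formyl member from `C[S@:4]([CH2:9][C:6](C=O)=[CH2:5])=[O:3]`. The drawn change is the same in each, as in `C[S@@:4]([CH2:9][C:6](c1ccccc1F)=[CH2:5])=[O:3]>>C[S:4][O:3][CH2:5][C:6](c1ccccc1F)=[CH2:9]`: C5-O3 forms and C9-S4 breaks in the same step, while C6-C9 rises to a double bond and C5-C6 and O3-S4 each drop to a single bond. The reacting atoms form a ring of five atoms at the transition state.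

The group on C6 is the one change. C6 lies on neither the bond that forms nor the bond that breaks, and it stands next to C5 and to C9. What does the change do to the barrier, what does it do at the transition state, and where does each step end?

The level is ωB97M-V/def2-TZVP//B3LYP-D3(BJ)/def2-SVP in the gas phase, the energies are given in electronic energy and a barrier is counted from the reactant at its lowest located minimum, unless something else is named. In the calculation, going from the formyl member to the 2-fluorophenyl member raises the barrier in electronic energy above the reactant at its lowest located minimum at ωB97M-V/def2-TZVP//B3LYP-D3(BJ)/def2-SVP in the gas phase by 1.1 kcal/mol, from 24.2 kcal/mol to 25.3 kcal/mol.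

The charges are IAO charges and the bond orders are of Wiberg's kind, in the IAO basis, at B3LYP-D3(BJ)/def2-SVP. Each of the carbons next to C6 carries one of the two bonds. How far has C5-O3 come in each member, and how far has C9-S4 come? For the formyl group, C5-O3 and C9-S4 are about equally far along at the transition state of the formyl member, and for the other group, at the transition state of the 2-fluorophenyl member, C5-O3 is less advanced than C9-S4. How evenly do the two bonds change? The synchronicity at the transition state of the formyl member, 0.97, is larger than that at the transition state of the 2-fluorophenyl member, 0.82. And the progress of the step as a whole? The two members are about the same in the mean share of their change in bond order that the two forming and breaking bonds have made and the charge on C9, all at the transition state, and the transition state is central in both members.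

What charge sits on the two atoms of the new bond? The charge on C5 at the transition state of the 2-fluorophenyl member, -0.16 e, is more negative than that at the transition state of the formyl member, -0.13 e, and the charge on O3 at the transition state of the formyl member, -0.66 e, is more positive than that at the transition state of the 2-fluorophenyl member, -0.69 e. At the bond that breaks, the charge on S4 at the transition state of the formyl member, 0.70 e, is more positive than that at the transition state of the 2-fluorophenyl member, 0.67 e.

Where does each step end? The reaction energy in electronic energy between the reactant and the product, each at its lowest located minimum at ωB97M-V/def2-TZVP//B3LYP-D3(BJ)/def2-SVP in the gas phase for the formyl member, 3.5 kcal/mol, is higher than that for the 2-fluorophenyl member, 1.3 kcal/mol.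

The method of the geometries has its own barriers, and there the barrier in electronic energy above the reactant at its lowest located minimum at B3LYP-D3(BJ)/def2-SVP in the gas phase for the formyl member, 13.2 kcal/mol, and that for the 2-fluorophenyl member, 12.7 kcal/mol, are about the same.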